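`CC[N+:1](=[CH2:9])[O-:5].NC(=O)[CH:4]=[CH2:8]>>CC[N:1]1[CH2:9][CH2:8][C@H:4](C(N)=O)[O:5]1`

`COC(=O)C[N+:1](=[CH2:9])[O-:5].NC(=O)[CH:4]=[CH2:8]>>COC(=O)C[N:1]1[CH2:9][CH2:8][C@@H:4](C(N)=O)[O:5]1`

Each of the two reactions drawn here, read from left to right, is a 1,3-dipolar cycloaddition of a nitrone to an alkene.

Both reactions share one alkene, acrylamide, in which the terminal methylene carbon C8 is double-bonded to C4 and C4 carries the carbamoyl group. They also share the nitrone core: the methylene carbon C9 is double-bonded to N1, which bears the positive formal charge, and N1 is singly bonded to O5, which bears the negative one. In the ethyl member and in the (methoxycarbonyl)methyl member alike, two bonds form: C9-C8 joins the methylene ends of the two molecules, and O5-C4 joins the nitrone oxygen to the carbon bearing the carbamoyl group. C9-N1 drops to a single bond, and C8-C4 drops to a single bond. The one group that is changed stands on N1, the middle atom of the nitrone, which gains no bond and loses none; N1 is bonded directly to C9 and O5, the two nitrone atoms that each gain a bond. In each member a methylene carbon is attached to N1: the ethyl member's carries a methyl group, the (methoxycarbonyl)methyl member's a methyl ester group. Each product is an isoxazolidine, a neutral ring of five atoms, N1, C9, C8, C4 and O5, with the carbamoyl group on C4 and the changed group on N1.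

All barriers here are electronic energies in the gas phase; the two barriers have one kind of zero: the separated molecules; the geometries come from B3LYP-D3(BJ)/def2-SVP for both levels; gaps of 1.0 kcal/mol or less are left uncalled. At M06-2X/def2-TZVP, the ethyl member has a barrier of 7.9 kcal/mol and the (methoxycarbonyl)methyl member one of 6.3 kcal/mol; the gap is 1.6 kcal/mol, and the lower barrier is the (methoxycarbonyl)methyl member's. For the ethyl member the barrier at ωB97M-V/def2-TZVP is 7.4 kcal/mol, for the (methoxycarbonyl)methyl member it is 5.8 kcal/mol, a gap of 1.6 kcal/mol with the (methoxycarbonyl)methyl member as the lower. The ethyl member's barrier moves by -0.5 kcal/mol from M06-2X/def2-TZVP to ωB97M-V/def2-TZVP, the (methoxycarbonyl)methyl member's by -0.5 kcal/mol: taken as the (methoxycarbonyl)methyl member's barrier less the ethyl member's, the gap is -1.6 kcal/mol before the change and after, no move to the tenth. Taking the counted pairs of the class together, 268 pairs of 330 reactions, the sizes of the moves have these medians: 0.7 kcal/mol for a barrier, 0.2 kcal/mol for a gap; for eight of ten gaps the move is 0.5 kcal/mol or less; counted over the 170 pairs whose gap is called at M06-2X/def2-TZVP: the same order at ωB97M-V/def2-TZVP in 159, the other order in none, too close to call in 11; this pair is among those counted. Turning to a further pair of the class, the gap at ωB97M-V/def2-TZVP is estimated as the gap at M06-2X/def2-TZVP, plus or minus 0.5 kcal/mol in eight cases of ten; the barriers themselves move at least twice as far: 0.7 kcal/mol in the median against 0.2 kcal/mol; these numbers leave aside how near either level comes to the truth. For this pair the gap's move is 0.0 kcal/mol: within the 0.5 kcal/mol of eight in ten; the pair's order holds: the (methoxycarbonyl)methyl member has the lower barrier at M06-2X/def2-TZVP and at ωB97M-V/def2-TZVP.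

How often such an estimate holds was counted on some computed cases of the class; for further cases it may hold less often.

Each member's transition state is the exo one; the endo paths are not compared here.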